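I start with what is drawn. The reactant is `C/N=C(\N)CN=O`, with labels `C/[N:6]=[C:9](\N)[CH2:5][N:3]=O`. C9 sits in the middle. It carries an amino group, it is double-bonded to N6, and it is single-bonded to the methylene carbon C5. N6 bears a methyl group. C5 bears the nitroso group through N3, and N3 is double-bonded to oxygen.

Now the product, `C[N:6]([N:3]=O)[C:9](N)=[CH2:5]`. The nitroso group has moved. C5-N3 breaks. N3-N6 forms. C5-C9 rises to a double bond. C9-N6 drops to a single bond. The atoms C5, C9, N6 and N3 make the ring of four atoms at the transition state. I commit to that: one group travels from one end of a three-atom chain to the other end.

What would one expect from the structures alone? The forecaster reasoned that the amino group on C9 pushes electron density into the chain and makes N6 ready to take up the nitroso group. It thought that the bond from carbon to the nitroso nitrogen is weak and that the departing fragment is steadied by its own multiple bond to oxygen. The forecaster concluded that C5-N3 would change before N3-N6. It reasoned that the small ring overlaps poorly, so the barrier was expected to lie above a rotation and below outright homolysis. The forecaster judged reactant and product alike in stability, so the saddle should sit in the middle of the path. It pictured departure and then attachment, a path that would run in two stages through one saddle.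

Now I walk the path. I need conventions. On energies, barriers are counted from the minimum at the reactant end of the path; unless something else is named they are given in electronic energy, in the gas phase, at B3LYP-D3(BJ)/def2-SVP. On bonds, by bond order is meant the Wiberg bond order in the IAO basis.

Where is the top, and where does the nitroso nitrogen stand between its two partners there? In the calculation, at 44% of the stretch of the path in which the bonds change the electronic energy at B3LYP-D3(BJ)/def2-SVP in the gas phase is 27.4 kcal/mol above the minimum at the reactant end of the path, with N3-N6 at 1.95 Å (bond order 0.50), C5-N3 at 2.28 Å (0.41). The transition state comes at 44% of the stretch of the path in which the bonds change. On the location of the saddle, the blind forecast that the transition state would be central holds: judged by how far the bond changes have come, the transition state is central.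

How high is that? The climb comes out as a barrier in electronic energy above the minimum at the reactant end of the path at B3LYP-D3(BJ)/def2-SVP in the gas phase that comes to 27.4 kcal/mol. A single point on the same geometry returns a barrier in electronic energy above the minimum at the reactant end of the path at ωB97M-V/def2-TZVP//B3LYP-D3(BJ)/def2-SVP in the gas phase that comes to 38.2 kcal/mol. As for the height, the blind forecast of 38.0 kcal/mol for the barrier in electronic energy above the minimum at the reactant end of the path at B3LYP-D3(BJ)/def2-SVP in the gas phase came out 10.6 kcal/mol too high.

Next question: where along the way does each of the two bonds to N3 reach its midpoint? C5-N3 is half changed at 36% of the stretch of the path in which the bonds change. N3-N6 is half changed at 54% of that stretch. Concerning the sequence, the blind forecast that C5-N3 would change before N3-N6 along the path has the numbers leaning its way: they put C5-N3 ahead, though not by enough on every measure for a firm call.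

I move on, past the top, toward the product end. What to look at now is N3 again, its distance to N6 and its distance to C5. Computed there, at 75% of the stretch of the path in which the bonds change the electronic energy at B3LYP-D3(BJ)/def2-SVP in the gas phase is 20.0 kcal/mol above the minimum at the reactant end of the path, with N3-N6 at 1.56 Å (bond order 0.90), C5-N3 at 2.59 Å (0.13).

One question is left, the shape of the whole path. The blind forecast that the path would run in two stages does not hold: the path runs in one stage.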